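What the forecaster could see was the pair of drawn structures, the two bonds that change, and the conditions under which the question was posed; what it could not see was any energy, length or bond order. The reaction is `CC(C)[O-:3].C/C=C/[CH2:9][Br:6]>>C/C=C/[CH2:9][O:3]C(C)C.[Br-:6]`. An alkoxide oxygen, O3, carries the formal negative charge. The other molecule has a methylene carbon, C9, that bears Br6 and stands next to a carbon-carbon double bond. In the products O3 is joined to C9 and the bromine has left as bromide. The bond O3-C9 forms and the bond C9-Br6 breaks, both in the same step. For the discussion below, partner A is `CC(C)[O-:3]`, which bears O3, and partner B is `C/C=C/[CH2:9][Br:6]`, which bears Br6 and C9.

The forecaster reasoned that the double bond next to the reacting carbon would spread charge at the transition state and so ease the substitution. It reasoned that the two methyl groups near the oxygen would cost something, but that the cost should stay limited since the attacked carbon is primary. The forecaster argued that counting the free energy from separated molecules should add a penalty for bringing two species together. From these considerations a barrier of middling height was expected. On geometry, the forecaster assumed that a strong anionic nucleophile and a good leaving group would give a roughly synchronous passage. The breaking bond was expected to be clearly stretched, and the forming bond was expected to be still long relative to its final value. The forecaster judged that the transition state would be central.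

The geometry of the optimised saddle point comes before any energy. On the forming side, the ether that results has an O3-C9 distance of 1.43 Å at the product end of the path, while the saddle point shows an O3-C9 distance of 2.65 Å at the transition state. Regarding this contact, the forecast of 2.08 Å for O3-C9 is 0.57 Å shorter than the calculated value. On the breaking side, the path starts from a C9-Br6 distance of 2.04 Å at the reactant end of the path and reaches a C9-Br6 distance of 2.24 Å at the transition state. The forecast of 2.42 Å for C9-Br6 is 0.18 Å longer than the calculated value.

Distances say where the atoms are; how the bonding has changed needs another measure. Throughout, by bond order is meant the Wiberg bond order in the IAO basis, by charge the IAO charge, at B3LYP-D3(BJ)/ma-def2-SVP (with p functions on hydrogen). The electronic structure at the saddle point has an O3-C9 bond order of 0.11 at the transition state and a C9-Br6 bond order of 0.65. Expressed as progress, O3-C9 has made 11% of its change in bond order, and C9-Br6 has made 26% of its change in bond order. For the pair, the two forming and breaking bonds have made 19% of their change in bond order on average. The charges can be followed atom by atom: O3 goes from a charge of -1.02 e on O3 at the reactant end of the path to a charge of -0.90 e on O3 at the transition state, and Br6 goes from a charge of -0.19 e on Br6 at the reactant end of the path to a charge of -0.43 e on Br6 at the transition state. Between the two molecules, partner A has given up 0.14 e of charge at the transition state. As to the place of the saddle point along the path, the blind forecast that the transition state would be central does not hold: the transition state is early.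

The energies remain. A convention has to be fixed for them: the level is ωB97M-V/def2-TZVP//B3LYP-D3(BJ)/ma-def2-SVP (with p functions on hydrogen) in a conductor-like polarizable continuum model of acetonitrile and the energies are given in free energy (low modes after Grimme, 1 M), unless something else is named; a barrier is counted from the separated molecules; the geometries were optimised in that medium too. The step as a whole has a reaction energy of -46.4 kcal/mol in free energy (low modes after Grimme, 1 M) between the separate, relaxed molecules of the two sides at ωB97M-V/def2-TZVP//B3LYP-D3(BJ)/ma-def2-SVP (with p functions on hydrogen) in a conductor-like polarizable continuum model of acetonitrile. A decomposition of the electronic energy at the saddle point is available as well: the 0.1 kcal/mol of electronic energy to distort partner A, the 3.1 kcal/mol of electronic energy to distort partner B and the electronic interaction energy of -3.4 kcal/mol between them add up to the barrier of -0.2 kcal/mol in electronic energy above the separated molecules at B3LYP-D3(BJ)/ma-def2-SVP (with p functions on hydrogen) in a conductor-like polarizable continuum model of acetonitrile. The quantity that was asked for is the free energy of activation, and the calculation gives a barrier of 11.8 kcal/mol in free energy (low modes after Grimme, 1 M) above the separated molecules at ωB97M-V/def2-TZVP//B3LYP-D3(BJ)/ma-def2-SVP (with p functions on hydrogen) in a conductor-like polarizable continuum model of acetonitrile. Set against that value, the blind forecast of 18.0 kcal/mol for the barrier in free energy (low modes after Grimme, 1 M) above the separated molecules at ωB97M-V/def2-TZVP//B3LYP-D3(BJ)/ma-def2-SVP (with p functions on hydrogen) in a conductor-like polarizable continuum model of acetonitrile lies 6.2 kcal/mol over the calculated value.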